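Reading the drawing for what sits at the reacting atoms: `O=C(C(F)(F)F)[C:13]1=[CH:3][CH2:1][CH2:7][CH:4]=[CH:11]1.N#C/[CH:10]=[CH:8]\C#N>>O=C(C(F)(F)F)[c:13]1[cH:3][cH:1][cH:7][cH:4][cH:11]1.N#C[CH2:10][CH2:8]C#N`. The step drawn here, read from left to right, is a transfer of two hydrogens from a dihydroarene to an alkene, drawn as one step.

The hydrogen source is `O=C([C:13]1=[CH:3][CH2:1][CH2:7][CH:4]=[CH:11]1)C(F)(F)F`, a six-membered carbon ring. C1 and C7 are its two neighbouring methylene carbons, bonded to each other, and they carry the hydrogens that leave, H1 on C1 and H7 on C7. Each also has one further hydrogen that stays. Nothing but hydrogen sits on either of them. In the ring, C3 is bonded to C1 and C4 to C7, and these two atoms are ends of the ring double bonds, C13-C3 and C4-C11 respectively. A single bond joins C13 and C11, and the two double bonds form a conjugated pair. C13 carries the only substituent of the ring, a carbonyl carbon that in turn bears a trifluoromethyl group.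

The hydrogen acceptor is `N#C/[CH:10]=[CH:8]\C#N`: a double bond C10-C8 with one hydrogen and one cyano group on each carbon, the two cyano groups drawn cis.

Two bonds form: H1-C10 and H7-C8. Two break: H1-C1 and C7-H7. C1-C7 gains double-bond character, and C1-C3, C7-C4 and C13-C11, single as drawn in the reactant, gain double-bond character too. C13-C3 and C4-C11 stop being localised double bonds and become bonds of a benzene ring. C10-C8 drops to a single bond.

New on the right: a benzene ring on the carbons of the old ring, with the carbonyl group on C13 and one hydrogen on each of the other five, and a saturated chain in which C10 and C8 are methylene carbons, each with its cyano group.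

Counted from the separated molecules; in this class two molecules meet at the saddle point; all at B3LYP-D3(BJ)/def2-SVP, geometries and harmonic frequencies too, as ideal gases at 298.15 K and 1 atm each. Added here are the changes in zero-point energy and thermal enthalpy and the entropy term, which is minus the temperature times the change in entropy. In electronic energy 20.4 kcal/mol, in free energy 29.8 kcal/mol: this reaction's correction comes to +9.4 kcal/mol. Two molecules become one unit at the saddle point, so free motion turns into vibration: the entropy term alone comes to +13.2 kcal/mol. 33 reactions counted for the class: a median correction of +8.8 kcal/mol, four in five between +8.5 kcal/mol and +9.8 kcal/mol; here it lies inside that range. Adding 8.8 kcal/mol to the electronic barrier of each of these reactions gave the one in free energy to within 1.0 kcal/mol in at least four cases in five: the margin to keep. 20.4 kcal/mol plus 8.8 kcal/mol makes 29.2 kcal/mol; computed: 29.8 kcal/mol; the gap, 0.6 kcal/mol, lies inside the margin. On the same geometries the more reliable ωB97M-V/def2-TZVP gives this step an electronic barrier of 31.7 kcal/mol.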